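`C[C@@H:6]1[CH:4]=[C:9](c2cccc(F)c2)[CH2:7][N:5]=[N:1]1`

I read the ring first. It has six members. C6 carries a methyl group and is bonded to N1. C7 is a methylene next to N5. C9 carries a fluorophenyl ring and shares a double bond with C4. N1 and N5 share a double bond of their own.

Now I write the step down: `C[C@@H:6]1[CH:4]=[C:9](c2cccc(F)c2)[CH2:7][N:5]=[N:1]1>>C/[CH:6]=[CH:4]/[C:9](c1cccc(F)c1)=[CH2:7].[N:5]#[N:1]`.

The step drawn here, read from left to right, is a retro-Diels-Alder loss of dinitrogen from a 3,6-dihydropyridazine to a diene.

I count the changes. C6-N1 breaks. C7-N5 breaks. C6-C4 rises to a double bond, C9-C7 rises to a double bond, C4-C9 drops to a single bond, and N5-N1 rises to a triple bond.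

What would one expect from these structures? The forecaster reasoned that heat would be needed because the ring would do little to weaken the two breaking bonds, a premise that is probably mistaken, since the ring's carbon-carbon double bond makes both allylic and so weakens them. The forecaster assumed that the methyl group and the aryl ring would each take something off the barrier. For the energy of the whole step, the forecaster reasoned that dinitrogen would be exceptionally stable and that the diene would be conjugated with the aryl ring. The forecaster expected the very strong triple bond to outweigh the two lost carbon-nitrogen single bonds.

Before I quote any energy, I fix my terms: energies are given in electronic energy at ωB97M-V/def2-TZVP//B3LYP-D3(BJ)/def2-SVP in the gas phase, unless something else is named, and a barrier is counted from the reactant at its lowest located minimum.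

I start with the climb. The calculation finds a barrier in electronic energy above the reactant at its lowest located minimum at ωB97M-V/def2-TZVP//B3LYP-D3(BJ)/def2-SVP in the gas phase that comes to 12.3 kcal/mol.

The blind forecast of 33.0 kcal/mol for the barrier in electronic energy above the reactant at its lowest located minimum at ωB97M-V/def2-TZVP//B3LYP-D3(BJ)/def2-SVP in the gas phase was 20.7 kcal/mol too high.

That value is my anchor, and I now change one term at a time. Zero-point energy is the vibrational energy a molecule keeps even in its lowest state. With that term included, I have a barrier in electronic energy with zero-point energy above the reactant at its lowest located minimum at ωB97M-V/def2-TZVP//B3LYP-D3(BJ)/def2-SVP in the gas phase that comes to 10.5 kcal/mol.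

Enthalpy is my next stop, and there I find a barrier in enthalpy above the reactant at its lowest located minimum at ωB97M-V/def2-TZVP//B3LYP-D3(BJ)/def2-SVP in the gas phase that comes to 10.7 kcal/mol.

Then I go to free energy, which gives a barrier in free energy (harmonic, 1 atm) above the reactant at its lowest located minimum at ωB97M-V/def2-TZVP//B3LYP-D3(BJ)/def2-SVP in the gas phase that comes to 10.3 kcal/mol. Treating the low modes differently and changing the standard state gives a barrier in free energy (low modes after Grimme, 1 M) above the reactant at its lowest located minimum at ωB97M-V/def2-TZVP//B3LYP-D3(BJ)/def2-SVP in the gas phase that comes to 10.3 kcal/mol.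

I hold the structures fixed while the method changes. Keeping the structures of the saddle point and of the minima on both sides as B3LYP-D3(BJ)/def2-SVP gave them, the barrier in electronic energy above the reactant at its lowest located minimum in the gas phase is 9.0 kcal/mol at B3LYP-D3(BJ)/def2-SVP, 8.2 kcal/mol at B3LYP/6-31G(d), 8.2 kcal/mol at B3LYP-D3(BJ)/6-31G(d), 11.7 kcal/mol at M06-2X/6-31G(d) and 12.3 kcal/mol at ωB97M-V/def2-TZVP. One shift I take apart. In electronic energy in the gas phase, the change from B3LYP-D3(BJ)/def2-SVP to M06-2X/6-31G(d)//B3LYP-D3(BJ)/def2-SVP raises the barrier, counted from the reactant at its lowest located minimum, by 2.7 kcal/mol.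

Solvent is my last variable. Going from the gas phase to the SMD (solvation model based on density) continuum model of toluene at B3LYP-D3(BJ)/def2-SVP, in electronic energy, raises the barrier, counted from the reactant at its lowest located minimum, by 1.3 kcal/mol. Going from the gas phase to the SMD (solvation model based on density) continuum model of acetonitrile at B3LYP-D3(BJ)/def2-SVP, in electronic energy, raises the barrier, counted from the reactant at its lowest located minimum, by 2.4 kcal/mol.

That leaves where the step ends. The path has a reaction energy in electronic energy between the minima at the two ends of the path at ωB97M-V/def2-TZVP//B3LYP-D3(BJ)/def2-SVP in the gas phase that comes to -35.5 kcal/mol.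

The blind forecast of -42.0 kcal/mol for the reaction energy in electronic energy between the separate, relaxed molecules of the two sides at ωB97M-V/def2-TZVP//B3LYP-D3(BJ)/def2-SVP in the gas phase was 6.6 kcal/mol too low.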